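Notes to self on one saddle point and the several numbers it can carry. Start with the drawing: `O=[C:5]=[C:7](Cl)Cl.CN(C)C(=O)C[C:9]#[CH:4]>>CN(C)C(=O)C[C:9]1=[CH:4][C:5](=O)[C:7]1(Cl)Cl`. On the left, C7 carries two chlorine atoms, C5 carries the oxygen, and a double bond joins these two carbons. In the other partner, C4 is the alkyne end with its one hydrogen. C9 carries a methylene group, and that methylene group is bonded to the dimethylamide group.

As drawn, from left to right, this step is a [2+2] cycloaddition of a ketene with an alkyne to a cyclobutenone.

Reading across the arrow, two bonds form, C7-C9 and C5-C4. C7-C5 drops to a single bond. C4-C9 drops to a double bond. Both chlorine atoms stay on C7, the oxygen stays on C5, and the methylene group stays on C9.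

How high is the barrier of this step? And what does "the barrier" refer to: counted from which starting point, and computed how? Does one saddle point come with one number?

Convention comes first: unless something else is named, barriers are counted from the separated molecules and given in electronic energy, in the gas phase, at ωB97M-V/def2-TZVP//B3LYP-D3(BJ)/def2-SVP. This step has a 13.0 kcal/mol barrier at ωB97M-V/def2-TZVP//B3LYP-D3(BJ)/def2-SVP in the gas phase, in electronic energy, above the separated molecules.

Now the starting point of the count. The two partners also form a complex at the reactant end of the path, and that minimum is a starting point of its own. The same saddle point then shows a 19.0 kcal/mol barrier at ωB97M-V/def2-TZVP//B3LYP-D3(BJ)/def2-SVP in the gas phase, in electronic energy, above the complex of the two partners.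

How far apart do the two zeros lie at the level that made the geometries? Counted from the complex of the two partners the barrier in electronic energy at B3LYP-D3(BJ)/def2-SVP in the gas phase is 8.9 kcal/mol higher than counted from the separated molecules. The depth of the complex is no sharp number here: in a double-zeta basis close partners borrow each other's basis functions, and that lowers both the complex and the transition state by a few kcal/mol against the separated molecules.

Next comes the level of theory, with the structures held fixed. What does each level give for this saddle point? One set of structures, the saddle point and the minima on both sides as optimised at B3LYP-D3(BJ)/def2-SVP, gives a barrier in electronic energy above the separated molecules in the gas phase of 5.5 kcal/mol at B3LYP-D3(BJ)/def2-SVP, 9.5 kcal/mol at B3LYP-D3(BJ)/def2-TZVP, 10.7 kcal/mol at M06-2X/6-311+G(d,p), 7.3 kcal/mol at PBE0-D3(BJ)/def2-TZVP and 13.0 kcal/mol at ωB97M-V/def2-TZVP.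

Each entry also has its shift against the level of the geometries. Start with the functional that built the structures: set against B3LYP-D3(BJ)/def2-SVP, B3LYP-D3(BJ)/def2-TZVP//B3LYP-D3(BJ)/def2-SVP raises the barrier, counted from the separated molecules, by 4.0 kcal/mol; both barriers are in electronic energy in the gas phase. Next, set against B3LYP-D3(BJ)/def2-SVP, M06-2X/6-311+G(d,p)//B3LYP-D3(BJ)/def2-SVP raises the barrier, counted from the separated molecules, by 5.2 kcal/mol; both barriers are in electronic energy in the gas phase. Then, set against B3LYP-D3(BJ)/def2-SVP, PBE0-D3(BJ)/def2-TZVP//B3LYP-D3(BJ)/def2-SVP raises the barrier, counted from the separated molecules, by 1.8 kcal/mol; both barriers are in electronic energy in the gas phase.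

One question remains: where does the step lead? The step has a reaction energy of -52.0 kcal/mol at B3LYP-D3(BJ)/def2-SVP in the gas phase, in electronic energy, between the minima at the two ends of the path. It also has a reaction energy of -50.7 kcal/mol at ωB97M-V/def2-TZVP//B3LYP-D3(BJ)/def2-SVP in the gas phase, in electronic energy, between the minima at the two ends of the path.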